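Look first at what hangs on the reacting carbons. In `O=[N+]([O-])/[CH:1]=[CH:6]/[CH:7]=[CH2:3]` a nitro group sits on C1, at one end of a chain of four carbons, and the other end, C3, is a methylene end. In `CCC(=O)/[CH:9]=[CH:2]/C` a propanoyl group sits on C9 and a methyl group on C2, the two carbons of the double bond. Put the partners side by side and the step reads `O=[N+]([O-])/[CH:1]=[CH:6]/[CH:7]=[CH2:3].CCC(=O)/[CH:9]=[CH:2]/C>>CCC(=O)[C@@H:9]1[CH2:3][CH:7]=[CH:6][C@H:1]([N+](=O)[O-])[C@H:2]1C`. The step drawn here, read from left to right, is a Diels-Alder reaction. Two bonds form, C3-C9 and C1-C2, so a ring of six carbons closes. In the same step C3-C7 drops to a single bond, C6-C1 drops to a single bond, C9-C2 drops to a single bond, and C7-C6 rises to a double bond. The transition state in the calculation is endo, with the carbonyl of the propanoyl group s-cis to the C9-C2 double bond.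

A chemist planning this reaction wants one number: how high is the barrier? Yet one saddle point can be quoted as several numbers, all of them correct. Which kind of energy is meant, counted from where, and at which level of theory? How far apart do the numbers lie?

Fix a starting point first: unless something else is named, barriers are counted from the separated molecules and given in electronic energy, in the gas phase, at ωB97M-V/def2-TZVP//B3LYP-D3(BJ)/def2-SVP. For this step the calculation finds a 17.0 kcal/mol barrier above the separated molecules, in electronic energy at ωB97M-V/def2-TZVP//B3LYP-D3(BJ)/def2-SVP in the gas phase.

Now take the kinds of energy one at a time, on the same saddle point. The next entry is a 19.0 kcal/mol barrier above the separated molecules, in electronic energy with zero-point energy at ωB97M-V/def2-TZVP//B3LYP-D3(BJ)/def2-SVP in the gas phase. Enthalpy comes after it, with an 18.0 kcal/mol barrier above the separated molecules, in enthalpy at ωB97M-V/def2-TZVP//B3LYP-D3(BJ)/def2-SVP in the gas phase.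

The free energy of activation is the free-energy difference between the transition state and the separated reactants, at a given temperature and standard state.

The first free-energy value is a 32.9 kcal/mol barrier above the separated molecules, in free energy (harmonic, 1 atm) at ωB97M-V/def2-TZVP//B3LYP-D3(BJ)/def2-SVP in the gas phase. A different treatment of the low modes brings a 33.6 kcal/mol barrier above the separated molecules, in free energy (low modes after Grimme, 1 atm) at ωB97M-V/def2-TZVP//B3LYP-D3(BJ)/def2-SVP in the gas phase. A change of standard state then gives a 31.1 kcal/mol barrier above the separated molecules, in free energy (harmonic, 1 M) at ωB97M-V/def2-TZVP//B3LYP-D3(BJ)/def2-SVP in the gas phase. With both changes in place, the value is a 31.7 kcal/mol barrier above the separated molecules, in free energy (low modes after Grimme, 1 M) at ωB97M-V/def2-TZVP//B3LYP-D3(BJ)/def2-SVP in the gas phase.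

What happens if the structures stay as they are and only the level of theory changes? On the geometries optimised at B3LYP-D3(BJ)/def2-SVP, the saddle point's and those of the minima on both sides, the barrier in electronic energy above the separated molecules in the gas phase comes to 9.8 kcal/mol at B3LYP-D3(BJ)/def2-SVP, 10.2 kcal/mol at B3LYP-D3(BJ)/6-31G(d), 13.8 kcal/mol at M06-2X/6-311+G(d,p), 18.9 kcal/mol at ωB97X-D/def2-TZVP and 17.0 kcal/mol at ωB97M-V/def2-TZVP. Taking the levels one by one, with B3LYP-D3(BJ)/def2-SVP as the reference, B3LYP-D3(BJ)/6-31G(d)//B3LYP-D3(BJ)/def2-SVP moves the barrier, counted from the separated molecules, by no more than 0.4 kcal/mol, in electronic energy in the gas phase: the two values count as about the same. The next comparison is this one: with B3LYP-D3(BJ)/def2-SVP as the reference, M06-2X/6-311+G(d,p)//B3LYP-D3(BJ)/def2-SVP gives a barrier, counted from the separated molecules, that is 4.0 kcal/mol higher, in electronic energy in the gas phase. For the last of them, with B3LYP-D3(BJ)/def2-SVP as the reference, ωB97X-D/def2-TZVP//B3LYP-D3(BJ)/def2-SVP gives a barrier, counted from the separated molecules, that is 9.1 kcal/mol higher, in electronic energy in the gas phase.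

Where does the step lead, once the ring has closed? The path ends with a -34.0 kcal/mol reaction energy between the minima at the two ends of the path, in electronic energy at B3LYP-D3(BJ)/def2-SVP in the gas phase. The calculation also reports a -39.7 kcal/mol reaction energy between the minima at the two ends of the path, in electronic energy at ωB97M-V/def2-TZVP//B3LYP-D3(BJ)/def2-SVP in the gas phase.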